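How does this azide add across this alkene, and what does the path look like from one end to the other?

Good question, and the drawing is the place to begin: `Clc1cccc([N:8]=[N+:6]=[N-:5])c1.CO/[CH:9]=[CH:1]/C#N>>CO[C@@H:9]1[N:5]=[N:6][N:8](c2cccc(Cl)c2)[C@H:1]1C#N`. Read it atom by atom, and take your time with the labels, as everything that comes next hangs on them. On the left stands the azide, a chain of three nitrogens. N8 is the one bonded to the ring, which carries a chlorine meta to N8. N6 sits in the middle of the chain, and N5 is the terminal atom. The alkene has two carbons, each with one hydrogen and one group: C9 bears the methoxy group, and C1 bears the cyano group.

Now compare the right side of the drawing. Two bonds form, N8-C1 and N5-C9. So the carbon with the cyano group ends up next to N8, and the carbon with the methoxy group ends up next to N5. C1-C9 drops to a single bond, and N8-N6 drops to a single bond as well. The product carries a ring of five atoms, with the methoxy group, the cyano group and the chlorinated ring standing on it.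

The step drawn here, read from left to right, is a 1,3-dipolar cycloaddition of an azide to an alkene.

Before we walk along the path, we need two conventions. Energies are given in electronic energy at B3LYP-D3(BJ)/def2-SVP in the gas phase and a barrier is counted from the complex of the two partners, unless something else is named. Charges are IAO charges and bond orders are Wiberg bond orders in the IAO basis.

The atoms to watch are N8 and C1 on one side of the new ring, N5 and C9 on the other. 4% into the stretch of the path in which the bonds change, the electronic energy at B3LYP-D3(BJ)/def2-SVP in the gas phase stands at 15.1 kcal/mol above the complex of the two partners; N8-C1 is 2.48 Å long (bond order 0.05), N5-C9 is 2.52 Å long (0.06).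

How high does the barrier stand? The climb comes out as a 27.0 kcal/mol barrier in electronic energy above the complex of the two partners at B3LYP-D3(BJ)/def2-SVP in the gas phase. Beside it stands a 30.7 kcal/mol barrier in electronic energy above the complex of the two partners at ωB97M-V/def2-TZVP//B3LYP-D3(BJ)/def2-SVP in the gas phase.

And where does the transition state lie? 48% of the stretch of the path in which the bonds change lies before the transition state. Judged by how far the bond changes have come, the transition state is early. As for the profile as a whole, the path has a single stage.

How do N8-C1 and N5-C9 stand beyond the barrier? 77% into the stretch of the path in which the bonds change, the electronic energy at B3LYP-D3(BJ)/def2-SVP in the gas phase stands at 15.7 kcal/mol above the complex of the two partners; N8-C1 is 1.84 Å long (bond order 0.68), N5-C9 is 1.70 Å long (0.78).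

From the point at 77% of that stretch the energy has 24.9 kcal/mol yet to fall to the minimum at the product end of the path. The calculation gives a reaction energy of -9.2 kcal/mol in electronic energy between the minima at the two ends of the path at B3LYP-D3(BJ)/def2-SVP in the gas phase.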